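`C[C:7](=O)[O:5]/[CH:9]=[CH:3]\[CH:8]=[N:2]\c1ccc(C(F)(F)F)cc1`

An acetyl group sits on O5, and a phenyl ring with a trifluoromethyl group para to the nitrogen sits on N2, in the reaction as drawn, `C[C:7](=O)[O:5]/[CH:9]=[CH:3]\[CH:8]=[N:2]\c1ccc(C(F)(F)F)cc1>>C[C:7](=O)[N:2](c1ccc(C(F)(F)F)cc1)/[CH:8]=[CH:3]\[CH:9]=[O:5]`. As drawn, from left to right, this step is a 1,5-shift of an acyl group from oxygen to nitrogen.

The reactant is an open chain, neutral and free of formal charges, that holds an enol ester at one end and an imine at the other. O5 is bonded to C7 and to C9. C7 is the carbonyl carbon of the acetyl group, and the methyl group and the carbonyl oxygen on C7 stay in place on both sides of the arrow. Three carbons, C9, C3 and C8, link O5 to N2, and each of them bears one hydrogen on both sides. C9 and C3 share a double bond, with O5 and C8 cis across it. C8 and N2 share the other double bond of the chain, with C3 and the aryl ring trans across it. N2 has no bond to C7 in the reactant, and its neighbours there are the aryl ring and C8 alone. The aryl ring is the only ring on either side, and no ring forms or opens as drawn.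

The acetyl carbon C7 changes partner: the N2-C7 bond forms and the O5-C7 bond breaks. Along the chain, C8-C3 rises to a double bond, C9-O5 rises to a double bond, N2-C8 drops to a single bond and C3-C9 drops to a single bond. In the product, N2 is an amide nitrogen bearing the acetyl group, the aryl ring and C8, with N2 and C9 cis across the new double bond, and C9 is an aldehyde carbon.

Counted from the reactant at its lowest located minimum: electronic energies, gas phase, geometries from B3LYP-D3(BJ)/def2-SVP throughout. -4.8 kcal/mol: by so much this step's barrier moves from B3LYP/def2-SVP, 18.3 kcal/mol, to B3LYP-D3(BJ)/def2-SVP, 13.5 kcal/mol. Of its class 96 steps are computed alike: for them that move has a median of -2.5 kcal/mol, and eight of ten lie between -4.8 kcal/mol and -0.6 kcal/mol: this step lies at the lower edge of that span. The barrier at B3LYP/def2-SVP with the class's median added came within 2.3 kcal/mol of the barrier at B3LYP-D3(BJ)/def2-SVP in eight of ten or more of these steps: allow for as much on a next step of the class. This step's own sum, 15.8 kcal/mol, misses its barrier at B3LYP-D3(BJ)/def2-SVP by 2.3 kcal/mol: within the allowance; taken as it is, the barrier at B3LYP/def2-SVP misses that at B3LYP-D3(BJ)/def2-SVP by 4.8 kcal/mol; this step is one of the 96 steps counted.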